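Student: How does the ring close when `CC(=O)C=C=O` meets `CC#CSC`, and how high is the climb?

Start with what the drawings show. In `C[C:1](=[O:7])[CH:4]=[C:8]=[O:3]` a methyl group sits on C1, which carries the carbonyl oxygen O7. C1 is joined to C4, a carbon with one hydrogen, and C4 is joined to the ketene carbon C8, which carries O3. In `CS[C:9]#[C:6]C` the triple bond runs between C9 and C6. C9 bears the methylthio group and C6 bears a methyl group. The product `CS[c:9]1[c:8](=[O:3])[cH:4][c:1](C)[o:7][c:6]1C` is a six-membered ring. To make it, O7-C6 forms and C8-C9 forms, and no bond is cut outright. O3 stays outside the ring as its carbonyl oxygen.

From the structures alone, what would one expect? The forecaster reasoned that the sulfur lone pair pushes electron density toward C6 and could steady positive character on C9. It thought that O7 was the most nucleophilic site of the ketene partner. The forecaster pictured O7 starting its bond to C6 while the link from C8 to C9 would close afterward, in a second stage without a barrier of its own. The forecaster judged the two partners to be well matched, and it reasoned, mistakenly, that the ketene carbon needs no distortion to accept a bond, when in fact the linear ketene must bend at that carbon. On the forecaster's reasoning, the climb should be low, and the transition state should come early.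

Now to the calculation, with two conventions set down beforehand. For the energies, energies are given in electronic energy at B3LYP-D3(BJ)/def2-SVP in the gas phase, unless something else is named, and a barrier is counted from the complex of the two partners. For the electronic bookkeeping, the charges are IAO charges and the bond orders are of Wiberg's kind, in the IAO basis.

Look at the two gaps that have to close, near the reactant end of the path: at 2% of the stretch of the path in which the bonds change the electronic energy at B3LYP-D3(BJ)/def2-SVP in the gas phase is 14.6 kcal/mol above the complex of the two partners, with O7-C6 at 2.47 Å (bond order 0.04), C8-C9 at 2.54 Å (0.08). Next, ask where the top of the path lies. In the calculation the transition state lies at 36% of the stretch of the path in which the bonds change. The summit there amounts to a 20.4 kcal/mol barrier in electronic energy above the complex of the two partners at B3LYP-D3(BJ)/def2-SVP in the gas phase. On the same geometry the second method yields a 26.5 kcal/mol barrier in electronic energy above the complex of the two partners at ωB97M-V/def2-TZVP//B3LYP-D3(BJ)/def2-SVP in the gas phase. On the height, the blind forecast of 11.0 kcal/mol for the barrier in electronic energy above the complex of the two partners at B3LYP-D3(BJ)/def2-SVP in the gas phase was 9.4 kcal/mol too low. The blind forecast that the transition state would be early holds: judged by how far the bond changes have come, the transition state is early.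

Which of the two new bonds goes ahead? Each has a midpoint on the path. For the carbon-carbon link, C8-C9 reaches half of its change at 47% of the stretch of the path in which the bonds change. For the oxygen-carbon link, O7-C6 reaches half of its change at 64% of that stretch. The sequence: the blind forecast that O7-C6 would change before C8-C9 along the path does not hold: along the path C8-C9 changes before O7-C6. As to the number of stages, the forecast that the path would run in two stages does not hold: the path has a single stage.

What remains is the product end, where the same two distances are the thing to read in the closed ring: at 98% of the stretch of the path in which the bonds change the electronic energy at B3LYP-D3(BJ)/def2-SVP in the gas phase is 23.1 kcal/mol below the complex of the two partners, with O7-C6 at 1.47 Å (bond order 0.97), C8-C9 at 1.52 Å (1.00).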